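Bonds to make and break in `CC(C)(C)[C@@H:2]([O:5][CH:4]=[CH2:1])[CH:9]=[CH2:3]>>CC(C)(C)/[CH:2]=[CH:9]/[CH2:3][CH2:1][CH:4]=[O:5]`: C1-C3 forms and O5-C2 breaks, one new carbon-carbon bond for one carbon-oxygen bond lost. The step drawn here, read from left to right, is a Claisen-type [3,3]-sigmatropic rearrangement of an allyl vinyl or allyl aryl ether, sulfide or amine. The reactant `CC(C)(C)[C@@H:2]([O:5][CH:4]=[CH2:1])[CH:9]=[CH2:3]` is an open-chain ether with O5 as its one oxygen, and neither molecule contains a ring as drawn. O5 has two carbon neighbours. On one side sits C4, a vinyl carbon that bears one hydrogen and is double-bonded to C1, a methylene end. On the other side sits C2, a stereocentre whose four substituents are O5, one hydrogen, a tert-butyl group and C9. C9 bears one hydrogen and is double-bonded to C3, the other methylene end. The reacting chain runs C1, C4, O5, C2, C9, C3, and its two ends are the atoms that become joined. Of these six atoms, C2 alone bears a carbon substituent outside the chain. The other bonds of the chain change order as well: C1-C4 drops to a single bond, C9-C3 drops to a single bond, C4-O5 rises to a double bond and C2-C9 rises to a double bond. At the saddle point the six reacting atoms form a ring with a boat shape. The product `CC(C)(C)/[CH:2]=[CH:9]/[CH2:3][CH2:1][CH:4]=[O:5]` is an unsaturated aldehyde. C4 now bears O5 as its carbonyl oxygen, and C1 and C3 are methylene groups in a two-carbon link between C4 and C9. C2 is now an alkene carbon bearing the tert-butyl group and its hydrogen, and the C2-C9 double bond is drawn trans, with the tert-butyl group and C3 on opposite sides. Barriers from the reactant at its lowest located minimum, in electronic energy, in the gas phase, on geometries optimised at B3LYP-D3(BJ)/def2-SVP. 29.2 kcal/mol at B3LYP-D3(BJ)/def2-SVP, 36.0 kcal/mol at ωB97M-V/def2-TZVP: this step's barrier moves by +6.8 kcal/mol between the two. Among the 2,091 steps of its class computed alike the median move is +6.1 kcal/mol; between +4.8 kcal/mol and +7.6 kcal/mol lie eight of ten: this step lies inside that span. What to allow for on a next step of this class computed alike: 1.5 kcal/mol around the barrier at B3LYP-D3(BJ)/def2-SVP with the class's median added, as in eight of ten or more of these steps. For this step too the sum came within the allowance: 35.3 kcal/mol, 0.7 kcal/mol from its barrier at ωB97M-V/def2-TZVP.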